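What could the forecaster see, and what was hidden? Visible were the two drawn structures, `C=[CH:3][N:7](O)N[C:2](N)=[O:1]` and `C=[CH:3][O:1][C@:2]1(N)N[N:7]1O`, the list of bonds that change, and the method. Hidden was every number of the calculation.

The drawings themselves say this. C3 is the inner carbon of a vinyl group and sits on N7, which also bears a hydroxyl group. N7 is joined through a second nitrogen to the carbonyl carbon C2, and C2 carries an amino group and O1. In the product N7-C2 forms, so a ring of three atoms closes: C2 and the two nitrogens. The bond C3-O1 forms and N7-C3 breaks, so the vinyl group ends on oxygen. C2-O1 drops to a single bond.

From these drawings the forecaster reasoned that a vinyl carbon should be a poor migrating group, since C3 would have to pass through a crowded bonding arrangement with nothing cation-like to support it. It reasoned that the product would give up a carbonyl double bond for a small ring and a vinyl ether. The step was therefore expected to cost energy overall, and the transition state was expected to look like the product. The forecaster pictured partial bonds from C3 to both N7 and O1 that would be stretched to a like degree. The forecaster concluded that the barrier should be of the kind that belongs to unassisted thermal shifts of unactivated groups.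

What has to be known before anything else? The geometry around C3 at the saddle point, where the reacting atoms form a ring of four. For the bond to oxygen the optimised structure has a C3-O1 distance of 1.76 Å at the transition state, against a C3-O1 distance of 1.37 Å at the product end of the path. The blind forecast of 1.85 Å for C3-O1 at the transition state came out 0.09 Å too long, which counts as a hit. And the bond that C3 gives up? It begins with an N7-C3 distance of 1.41 Å at the reactant end of the path and reaches an N7-C3 distance of 1.78 Å at the transition state. On that length, the forecast of 1.95 Å for N7-C3 came out 0.17 Å too long. The ring-closing contact shows an N7-C2 distance of 1.53 Å.

Lengths alone do not say how far each bond has come. A convention is needed: bond orders are Wiberg bond orders in the IAO basis and charges are IAO charges, at B3LYP-D3(BJ)/def2-SVP. By that measure, N7-C2 stands at 78% of its change in bond order at the transition state, while C3-O1 stands at 52% of its change in bond order and N7-C3 stands at 49% of its change in bond order. As for the sequence, along the path C3-O1 lags behind N7-C2, and along the path C3-O1 and N7-C3 change together. On average the three forming and breaking bonds stand at 59% of their change in bond order at the transition state. Where does that put the saddle point on the path? The blind forecast that the transition state would be late does not hold: the saddle point is central.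

How high is it? Another convention comes in here: barriers are counted from the minimum at the reactant end of the path; unless something else is named they are given in electronic energy, in the gas phase, at ωB97M-V/def2-TZVP//B3LYP-D3(BJ)/def2-SVP. Between the two ends the calculation finds a reaction energy in electronic energy between the minima at the two ends of the path at ωB97M-V/def2-TZVP//B3LYP-D3(BJ)/def2-SVP in the gas phase that comes to 40.8 kcal/mol. The climb to the saddle point comes out as a barrier of 98.7 kcal/mol in electronic energy above the minimum at the reactant end of the path at ωB97M-V/def2-TZVP//B3LYP-D3(BJ)/def2-SVP in the gas phase. Set against this height, the blind forecast of 56.0 kcal/mol for the barrier in electronic energy above the minimum at the reactant end of the path at ωB97M-V/def2-TZVP//B3LYP-D3(BJ)/def2-SVP in the gas phase came out 42.7 kcal/mol too low.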